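Look at the two ends of the chain first: `N#C/[CH:3]=[CH:8]/[CH:9]=[CH:6]\[CH:4]=[CH:10]/[CH:5]=[CH2:11]>>N#C[C@@H:3]1[CH2:11]\[CH:5]=[CH:10]/[CH:4]=[CH:6]\[CH:9]=[CH:8]/1`. C3 carries the cyano group and one hydrogen. C11 is a methylene end with no substituent on it. Between these two atoms run six carbons, C8, C9, C6, C4, C10 and C5. The new bond is C11-C3, joining the two ends. The product is a ring of eight carbons with three double bonds in it, and the cyano group stays on the ring as a substituent. Along the chain the double bonds shift by one position: C8-C3, C6-C9, C10-C4 and C11-C5 each drop to a single bond, while C9-C8, C4-C6 and C5-C10 each rise to a double bond.

The step drawn here, read from left to right, is an 8 pi electrocyclic ring closure of an octatetraene. The barrier is counted from the lowest conformer of the tetraene; the reactant end of the computed path is a coiled form of the chain that lies above that conformer, so the small height over that end is not the barrier of the reaction.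

For anyone planning with this tetraene, a few things stay open. How high is the barrier, and from what point is it counted? How much does the number depend on the method used for the energy? And how far down does the step end?

The terms come first: what follows is electronic energy at ωB97M-V/def2-TZVP on geometries from B3LYP-D3(BJ)/def2-SVP in the gas phase, with each barrier counted from the reactant at its lowest located minimum, wherever nothing else is named. In the calculation, the step faces a 16.6 kcal/mol barrier at ωB97M-V/def2-TZVP//B3LYP-D3(BJ)/def2-SVP in the gas phase, in electronic energy, above the reactant at its lowest located minimum. The coiled form is a second starting point, and from it the same saddle point shows a 5.8 kcal/mol barrier at ωB97M-V/def2-TZVP//B3LYP-D3(BJ)/def2-SVP in the gas phase, in electronic energy, above the minimum at the reactant end of the path.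

Now keep the structures and change the method. On the geometries optimised at B3LYP-D3(BJ)/def2-SVP, the saddle point's and those of the minima on both sides, the barrier in electronic energy above the reactant at its lowest located minimum in the gas phase comes to 12.9 kcal/mol at B3LYP-D3(BJ)/def2-SVP, 14.8 kcal/mol at M06-2X/6-311+G(d,p), 16.1 kcal/mol at M06-2X/def2-TZVP, 15.2 kcal/mol at ωB97X-D/6-311+G(d,p) and 16.6 kcal/mol at ωB97M-V/def2-TZVP. Set against the method that produced the geometries, going from B3LYP-D3(BJ)/def2-SVP to M06-2X/6-311+G(d,p)//B3LYP-D3(BJ)/def2-SVP, in electronic energy in the gas phase, raises the barrier, counted from the reactant at its lowest located minimum, by 1.9 kcal/mol. Next in line, going from B3LYP-D3(BJ)/def2-SVP to M06-2X/def2-TZVP//B3LYP-D3(BJ)/def2-SVP, in electronic energy in the gas phase, raises the barrier, counted from the reactant at its lowest located minimum, by 3.2 kcal/mol. In the same comparison, going from B3LYP-D3(BJ)/def2-SVP to ωB97X-D/6-311+G(d,p)//B3LYP-D3(BJ)/def2-SVP, in electronic energy in the gas phase, raises the barrier, counted from the reactant at its lowest located minimum, by 2.3 kcal/mol.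

What does a surrounding solvent do to the count? At B3LYP-D3(BJ)/def2-SVP, in electronic energy, a conductor-like polarizable continuum model of acetonitrile in place of the gas phase raises the barrier, counted from the reactant at its lowest located minimum, by 1.4 kcal/mol, and at B3LYP-D3(BJ)/def2-SVP, in electronic energy, the SMD (solvation model based on density) continuum model of acetonitrile in place of the gas phase raises the barrier, counted from the reactant at its lowest located minimum, by 1.3 kcal/mol. For the other solvent on hand, at B3LYP-D3(BJ)/def2-SVP, in electronic energy, a conductor-like polarizable continuum model of toluene in place of the gas phase moves the barrier, counted from the reactant at its lowest located minimum, by 0.8 kcal/mol: the two values count as about the same, and at B3LYP-D3(BJ)/def2-SVP, in electronic energy, the SMD (solvation model based on density) continuum model of toluene in place of the gas phase moves the barrier, counted from the reactant at its lowest located minimum, by 0.6 kcal/mol: the two values count as about the same.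

That leaves the end of the step, the finished ring. The step shows a reaction energy of -22.4 kcal/mol at ωB97M-V/def2-TZVP//B3LYP-D3(BJ)/def2-SVP in the gas phase, in electronic energy, between the minima at the two ends of the path. The step shows a reaction energy of -16.0 kcal/mol at B3LYP-D3(BJ)/def2-SVP in the gas phase, in electronic energy, between the minima at the two ends of the path.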